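How high is the barrier of this step, when one saddle point can carry several numbers?

Let us begin with the drawing: `CC[CH:8]=[N+:6]=[N-:1].C/[CH:4]=[CH:5]\C=O>>CC[C@H:8]1[N:6]=[N:1][C@@H:4](C)[C@H:5]1C=O`. An ethyl group sits on C8, the diazo carbon, and N1 is the terminal nitrogen. On the other partner, C4 carries a methyl group and C5 carries the aldehyde group, and these two groups stand cis across the double bond C5-C4. The new bonds C8-C5 and N1-C4 close a five-membered ring, and C5-C4 and C8-N6 each drop to a single bond.

The step drawn here, read from left to right, is a 1,3-dipolar cycloaddition of a diazo compound to an alkene.

From the structures one would expect C8 to be the nucleophilic end; in the step as drawn it reaches toward C5, although the electrophilic carbon of the alkene is C4. The forecaster thought the ethyl group on C8 would make that carbon a better nucleophile. The forecaster expected the aldehyde group to lower the barrier, and it expected the methyl group on C4 to cost some energy on approach. The forecaster expected the step to release energy, since it trades a carbon-carbon pi bond and the cumulated dipole for two new sigma bonds. It expected the lost conjugation between alkene and aldehyde to trim that gain.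

Now for the numbers. For everything below, unless something else is named, an energy here is an electronic energy at ωB97M-V/def2-TZVP on geometries from B3LYP-D3(BJ)/def2-SVP in the gas phase and a barrier is counted from the separated molecules. The calculation gives a barrier of 10.2 kcal/mol at ωB97M-V/def2-TZVP//B3LYP-D3(BJ)/def2-SVP in the gas phase, in electronic energy, above the separated molecules. Turning to the climb, the blind forecast of 13.0 kcal/mol for the barrier in electronic energy above the separated molecules at ωB97M-V/def2-TZVP//B3LYP-D3(BJ)/def2-SVP in the gas phase turned out 2.8 kcal/mol too high.

Next, ask where the count begins. A second starting point is the complex, and from it the climb comes out as a barrier of 15.6 kcal/mol at ωB97M-V/def2-TZVP//B3LYP-D3(BJ)/def2-SVP in the gas phase, in electronic energy, above the complex of the two partners. Counted from the complex of the two partners the barrier in electronic energy at B3LYP-D3(BJ)/def2-SVP in the gas phase is 6.2 kcal/mol higher than counted from the separated molecules. One caution: in a basis of this size each partner borrows the other's basis functions once the two are close, which lowers the complex and the transition state by a few kcal/mol against the separated molecules (basis-set superposition).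

Now keep the structures and change the method. With the saddle point and the minima on both sides kept as optimised at B3LYP-D3(BJ)/def2-SVP, the barrier in electronic energy above the separated molecules in the gas phase comes to 7.8 kcal/mol at B3LYP-D3(BJ)/def2-SVP, 6.0 kcal/mol at B3LYP-D3(BJ)/6-31G(d), 8.1 kcal/mol at M06-2X/6-31G(d), 7.4 kcal/mol at PBE0-D3(BJ)/def2-TZVP and 10.2 kcal/mol at ωB97M-V/def2-TZVP. Take the shifts in turn: set against B3LYP-D3(BJ)/def2-SVP, B3LYP-D3(BJ)/6-31G(d)//B3LYP-D3(BJ)/def2-SVP lowers the barrier, counted from the separated molecules, by 1.8 kcal/mol; both barriers are in electronic energy in the gas phase. Next in line, set against B3LYP-D3(BJ)/def2-SVP, M06-2X/6-31G(d)//B3LYP-D3(BJ)/def2-SVP moves the barrier, counted from the separated molecules, by 0.3 kcal/mol: the two values count as about the same; both barriers are in electronic energy in the gas phase. And in the last comparison, set against B3LYP-D3(BJ)/def2-SVP, PBE0-D3(BJ)/def2-TZVP//B3LYP-D3(BJ)/def2-SVP moves the barrier, counted from the separated molecules, by 0.4 kcal/mol: the two values count as about the same; both barriers are in electronic energy in the gas phase.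

Where does the step lead? The path ends with a reaction energy of -32.6 kcal/mol at ωB97M-V/def2-TZVP//B3LYP-D3(BJ)/def2-SVP in the gas phase, in electronic energy, between the minima at the two ends of the path. That same path carries a reaction energy of -23.8 kcal/mol at B3LYP-D3(BJ)/def2-SVP in the gas phase, in electronic energy, between the minima at the two ends of the path. The full count shows a reaction energy of -39.1 kcal/mol at ωB97M-V/def2-TZVP//B3LYP-D3(BJ)/def2-SVP in the gas phase, in electronic energy, between the separate, relaxed molecules of the two sides. The blind forecast of -38.0 kcal/mol for the reaction energy in electronic energy between the separate, relaxed molecules of the two sides at ωB97M-V/def2-TZVP//B3LYP-D3(BJ)/def2-SVP in the gas phase turned out 1.1 kcal/mol too high, which counts as a hit.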